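Start with what you can read off `C[C:6](=[O:10])[C:2](c1ccncc1)=[C:4]=[O:7].C[C:3]#[CH:1]>>C[c:6]1[o:10][c:3](C)[cH:1][c:4](=[O:7])[c:2]1-c1ccncc1`, group by group. On the left you have two molecules. In `C[C:6](=[O:10])[C:2](c1ccncc1)=[C:4]=[O:7]`, which atom carries what? C2 carries a six-membered ring with one nitrogen in it, joined through the ring carbon opposite that nitrogen, and it is bonded to two further carbons. One of them is C6, the carbonyl carbon of an acetyl group, with its methyl group and O10. The other is C4, which is double-bonded to C2 and double-bonded to O7, so C2, C4 and O7 make up a ketene unit. The partner is propyne, `C[C:3]#[CH:1]`: C3 carries the methyl group, C1 carries the hydrogen at the end of the chain, and the two are joined by a triple bond.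

Now look at the right-hand side, `C[c:6]1[o:10][c:3](C)[cH:1][c:4](=[O:7])[c:2]1-c1ccncc1`. What has been joined to what? Find O10 and you see it bonded to C3 as well as to C6. Find C1 and you see it bonded to C4 as well as to C3. Those are the two new bonds, and no bond of the drawing breaks. Walk round the atoms: O10, C6, C2, C4, C1, C3, and back to O10. So the two molecules have closed up into a six-membered ring with one oxygen in it. The methyl groups stay on C6 and on C3, the nitrogen ring stays on C2, and O7 stays on C4 as a carbonyl oxygen. Which end of propyne goes where? The drawing tells you: C3, with its methyl group, ends up on oxygen, and C1, with its hydrogen, ends up on the ketene carbon. How high is this step, then?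

No structure was relaxed in a solvent: each number there rests on single points at the gas-phase geometries and is set against the gas phase; energies are electronic, at B3LYP-D3(BJ)/def2-SVP, the barrier counted from the complex of the two partners; 0.5 kcal/mol or less counts as about the same. The calculation finds a barrier of 19.4 kcal/mol in the gas phase for this step. With the conductor-like model, acetonitrile lowers the barrier by 0.3 kcal/mol; toluene lowers it by 0.2 kcal/mol: both count as about the same as in the gas phase. With SMD, acetonitrile lowers the barrier by 0.5 kcal/mol; toluene lowers it by 0.7 kcal/mol: the first counts as about the same as in the gas phase. Which of the two continuum models is used, the conductor-like one or SMD, moves the barrier by no more than 0.5 kcal/mol for either solvent. Charges are IAO charges. The labelled atoms are O10 and C6 of the acetyl group, C2 between the acetyl group and the ketene unit, C4 and O7 of the ketene unit, and C3 and C1 of propyne: O10-C3 and C4-C1 form, C6-C2 rises to a double bond, O10-C6 and C2-C4 each drop to a single bond, and C3-C1 goes from a triple to a double bond. At the transition state the labelled atoms bear 0.11 e more charge, signs aside, than at the reactant end of the path. Of every 100 steps computed alike whose labelled atoms bear over 0.10 e more charge, signs aside, at the transition state, acetonitrile in the conductor-like model lowers the barrier in 62, leaves it about the same in 21 and raises it in 17: this step is one of the 21 with about the same barrier; in SMD acetonitrile leaves this step's barrier about the same.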